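In the nitrile sulfide `C[C:1]#[N+:3][S-:6]`, a methyl group sits on C1, N3 carries the formal plus charge and S6 carries the formal minus charge. In the alkene `[CH2:7]=[CH:5]OC`, a methoxy group and one hydrogen sit on C5, and C7 is a methylene end. The reaction as drawn is `C[C:1]#[N+:3][S-:6].CO[CH:5]=[CH2:7]>>CO[C@H:5]1[C:1](C)=[N:3][S:6][CH2:7]1`. The step drawn here, read from left to right, is a 1,3-dipolar cycloaddition of a nitrile sulfide to an alkene. The product `CO[C@@H:5]1[CH2:7][S:6][N:3]=[C:1]1C` is a neutral five-membered ring that holds one sulfur atom and one nitrogen atom side by side. Two bonds are new on the product side: C1-C5 joins the nitrile carbon to the alkene carbon with the methoxy group, and S6-C7 joins the sulfur to the methylene end. C1-N3, drawn triple in the nitrile sulfide, is a double bond in the product, and C5-C7 drops to a single bond. C5 is drawn as a stereocentre in the product, with its methoxy group, its hydrogen, C1 and C7 around it. A reaction energy is the difference between the separate, relaxed molecules of the two sides; all energies are electronic energies in the gas phase; the two levels differ in how the energy is computed, not in the structures: the geometries are those of B3LYP-D3(BJ)/def2-SVP. The reaction energy of this step is -39.9 kcal/mol at M06-2X/def2-TZVP, -45.4 kcal/mol at ωB97M-V/def2-TZVP: the reaction energy shifts by -5.5 kcal/mol. Among the 792 steps counted for this class, the median shift is -6.0 kcal/mol and eight of ten fall between -6.6 kcal/mol and -5.3 kcal/mol; this step, one of those counted, lies inside that span. For a further step of this class, the reaction energy at ωB97M-V/def2-TZVP is estimated as the one at M06-2X/def2-TZVP less 6.0 kcal/mol; 0.7 kcal/mol is the margin, that span's farthest reach from its median; such a margin covers the move from one level to the other and says nothing of the error left at the second. On this step: -39.9 kcal/mol less 6.0 kcal/mol gives -45.9 kcal/mol; the calculation at ωB97M-V/def2-TZVP has -45.4 kcal/mol; the difference, 0.5 kcal/mol, is inside the margin.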